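How high is the barrier for this step? You will get the answer, but first look at the drawing.

`[CuH:1]<-1<-2(<-[P](C)(CC[P]1(C)C)C)<-[CH:2](C[C@@H]1[C@H]3N(CC[C@@H]3N(C=O)C1=O)C(=O)OCc1ccccc1)=[CH2:3]2>>[Cu:1]<-1(<-[P](C)(C)CC[P]1(C)C)[CH2:3][CH2:2]C[C@H]1C(N(C=O)[C@@H]2[C@@H]1N(C(OCc1ccccc1)=O)CC2)=O`

What sits on the metal? In the starting complex Cu1 holds bis(dimethylphosphino)ethane. Beside that chelate you find the hydrogen H1, bonded to Cu1, and the alkene C2-C3, held side-on, with C3 as its terminal methylene. What hangs on C2? A methylene group leads to two fused five-membered rings, each containing a nitrogen. One nitrogen belongs to a lactam and carries a formyl group, and the other carries a benzyl carbamate.

What happens here? The step is the shift of a hydride from copper to the inner carbon of a bound alkene. In the drawing C2-H1 forms while Cu1-H1 and Cu1-C2 break.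

Now for what the drawing leaves open. Which way round does the addition go? The direction of addition was fixed by the drawing and not chosen by the calculation, and the direction that puts Cu1 on C2 is not told here. Does the hydride have another target in this molecule? Whether the hydride would take another group of the molecule first was not examined. What about the rest of the cycle? The earlier and later steps of the cycle were not calculated. And what about the electrons? All three points were treated with paired spins, as a singlet. A neural network potential named OrbMol v2 provided energies and geometries; the potential was trained to reproduce ωB97M-V/def2-TZVPD, and a small network, taught at that level on copper hydride insertions that leave copper on the inner carbon and on like steps at other metals, but on none that leave copper on the end carbon, corrected both geometries and energies.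

What does the shape do as you move along the step? Cu1-H1 runs from 1.58 Å before the step to 1.62 Å at the saddle point, and at the saddle point C2-H1 reads 1.65 Å. Cu1-C2 is 2.17 Å before the step and 2.10 Å in the transition structure, and C2-C3 is 1.36 Å before the step and 1.42 Å in the transition state. Bond lengths at the end are not given, as too few were checked.

Now back to your opening question. Gas-phase electronic energy is meant, counted from the starting minimum. The path from the complex crosses a saddle point 12.7 kcal/mol above the start. One initial conformer stands behind the barrier. The step ends 17.4 kcal/mol below its start. The electronic energies contain no zero-point energy, and a hydrogen moves in this step.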